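Student: When people quote the barrier of this step, which number do they mean?

Tutor: Start with the bonds to be made in `CC(=O)/[CH:9]=[N+:1](/C)[O-:3].COC(=O)[C:6]#[N:7]>>COC(=O)[C:6]1=[N:7][C@@H:9](C(C)=O)[N:1](C)[O:3]1`. C9-N7 forms, and O3-C6 forms. In the drawing no pair of atoms loses its bond; what happens to the old bonds is a matter of their order. C9-N1 drops to a single bond, and N7-C6 drops from a triple to a double bond. Now read the rest off the two partners. The nitrogen N1 carries a methyl group and a formal plus charge, O3 carries a formal minus charge, and C9 carries an acetyl group and one hydrogen. On the other partner, C6 carries the methyl ester group. Both formal charges are gone in the product, which holds a five-membered ring of C6, N7, C9, N1 and O3.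

As drawn, from left to right, this step is a 1,3-dipolar cycloaddition of a nitrone to a cyano group.

Now to your question. One saddle point stands between these structures, and a barrier is the gap between that point and some zero. Three things are open. From which starting point is the gap counted? At which level of theory? In which medium? And how far does the number move with each of them?

Let us fix one convention to begin with. Energies are given in electronic energy at ωB97M-V/def2-TZVP//B3LYP-D3(BJ)/def2-SVP in the gas phase and a barrier is counted from the separated molecules, unless something else is named. On that convention the calculation gives a 10.9 kcal/mol barrier at ωB97M-V/def2-TZVP//B3LYP-D3(BJ)/def2-SVP in the gas phase, in electronic energy, above the separated molecules.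

Take the starting point next. Separated molecules are one zero. The two partners can also sit as a complex, and that complex is the minimum at the reactant end of the path, a starting point of its own. The same saddle point then carries a 19.4 kcal/mol barrier at ωB97M-V/def2-TZVP//B3LYP-D3(BJ)/def2-SVP in the gas phase, in electronic energy, above the complex of the two partners.

The level of the geometry sets the two zeros side by side as well. Counted from the complex of the two partners the barrier in electronic energy at B3LYP-D3(BJ)/def2-SVP in the gas phase is 10.8 kcal/mol higher than counted from the separated molecules. One caution: in a basis of this size each partner borrows the other's basis functions once the two are close, which lowers the complex and the transition state by a few kcal/mol against the separated molecules (basis-set superposition).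

Now leave the zero alone and hold the structures still. What happens when only the method for the energy changes? One set of structures, the saddle point and the minima on both sides as optimised at B3LYP-D3(BJ)/def2-SVP, gives a barrier in electronic energy above the separated molecules in the gas phase of 9.8 kcal/mol at B3LYP-D3(BJ)/def2-SVP, 10.9 kcal/mol at M06-2X/6-311+G(d,p), 10.8 kcal/mol at ωB97X-D/def2-SVP and 10.9 kcal/mol at ωB97M-V/def2-TZVP. Take one pair from that line: from B3LYP-D3(BJ)/def2-SVP to M06-2X/6-311+G(d,p)//B3LYP-D3(BJ)/def2-SVP the barrier, counted from the separated molecules, rises by 1.1 kcal/mol; both barriers are in electronic energy in the gas phase.

The medium comes last, with two solvents, each in two continuum models. The barrier, counted from the separated molecules, rises by 2.8 kcal/mol on the way from the gas phase into a conductor-like polarizable continuum model of acetonitrile, at B3LYP-D3(BJ)/def2-SVP, in electronic energy. With the other model of that solvent, the barrier, counted from the separated molecules, rises by 2.0 kcal/mol on the way from the gas phase into the SMD (solvation model based on density) continuum model of acetonitrile, at B3LYP-D3(BJ)/def2-SVP, in electronic energy. The second solvent comes next: the barrier, counted from the separated molecules, rises by 1.6 kcal/mol on the way from the gas phase into a conductor-like polarizable continuum model of toluene, at B3LYP-D3(BJ)/def2-SVP, in electronic energy. With its other model, the barrier, counted from the separated molecules, rises by 1.5 kcal/mol on the way from the gas phase into the SMD (solvation model based on density) continuum model of toluene, at B3LYP-D3(BJ)/def2-SVP, in electronic energy.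

Where does the step lead? The path ends with a reaction energy of -12.6 kcal/mol at B3LYP-D3(BJ)/def2-SVP in the gas phase, in electronic energy, between the minima at the two ends of the path. The calculation also has a reaction energy of -18.6 kcal/mol at ωB97M-V/def2-TZVP//B3LYP-D3(BJ)/def2-SVP in the gas phase, in electronic energy, between the minima at the two ends of the path.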